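Let us start with the bonds that have to change in `CO[C@@H:3]1[C:7](=O)[CH:2]=[C:8]1OC(C)=O>>CO/[CH:3]=[C:8](\OC(C)=O)[CH:2]=[C:7]=O`. C7-C3 breaks, C7-C2 rises to a double bond, C8-C3 rises to a double bond, and C2-C8 drops to a single bond. Reading the left side, C3, C7, C2 and C8 make up a four-membered ring. C3 carries the methoxy group and a hydrogen, C7 carries the ring carbonyl oxygen, and C8 carries the acetoxy group. On the right side that ring is open, and the chain runs from C3 through C8 and C2 to C7, which ends as the ketene carbon with its oxygen.

As drawn, from left to right, this step is an electrocyclic ring opening of a cyclobutenone to a vinylketene.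

We work with one set of structures throughout: the saddle point and the minima on both sides are optimised at B3LYP-D3(BJ)/def2-SVP, and each further level we take up is a single point on those geometries. Two questions go on the board. How high does the barrier come out at each level, and on which side of zero does the reaction energy lie?

Barriers are counted from the reactant at its lowest located minimum; unless something else is named they are given in electronic energy, in the gas phase, at B3LYP-D3(BJ)/def2-SVP. We begin with a barrier in electronic energy above the reactant at its lowest located minimum at B3LYP-D3(BJ)/def2-SVP in the gas phase that comes to 20.4 kcal/mol. Between the two sides of the step we write a -2.3 kcal/mol reaction energy in electronic energy between the separate, relaxed molecules of the two sides at B3LYP-D3(BJ)/def2-SVP in the gas phase.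

Now we take one basis set after another and keep the functional of the geometry. The next line on the board is a barrier in electronic energy above the reactant at its lowest located minimum at B3LYP-D3(BJ)/6-31G(d)//B3LYP-D3(BJ)/def2-SVP in the gas phase that comes to 20.8 kcal/mol. Beside it goes a -0.2 kcal/mol reaction energy in electronic energy between the separate, relaxed molecules of the two sides at B3LYP-D3(BJ)/6-31G(d)//B3LYP-D3(BJ)/def2-SVP in the gas phase. In electronic energy in the gas phase, the change from B3LYP-D3(BJ)/def2-SVP to B3LYP-D3(BJ)/6-31G(d)//B3LYP-D3(BJ)/def2-SVP moves the barrier, counted from the reactant at its lowest located minimum, by 0.3 kcal/mol, which counts as about the same.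

The third basis set gives us a barrier in electronic energy above the reactant at its lowest located minimum at B3LYP-D3(BJ)/def2-TZVP//B3LYP-D3(BJ)/def2-SVP in the gas phase that comes to 19.9 kcal/mol. For the two sides we note a -3.4 kcal/mol reaction energy in electronic energy between the separate, relaxed molecules of the two sides at B3LYP-D3(BJ)/def2-TZVP//B3LYP-D3(BJ)/def2-SVP in the gas phase. In electronic energy in the gas phase, the change from B3LYP-D3(BJ)/def2-SVP to B3LYP-D3(BJ)/def2-TZVP//B3LYP-D3(BJ)/def2-SVP moves the barrier, counted from the reactant at its lowest located minimum, by 0.5 kcal/mol, which counts as about the same.

What happens when we change the functional and keep the basis set of the geometry? The calculation gives a barrier in electronic energy above the reactant at its lowest located minimum at PBE0-D3(BJ)/def2-SVP//B3LYP-D3(BJ)/def2-SVP in the gas phase that comes to 23.3 kcal/mol. With it comes a 2.6 kcal/mol reaction energy in electronic energy between the separate, relaxed molecules of the two sides at PBE0-D3(BJ)/def2-SVP//B3LYP-D3(BJ)/def2-SVP in the gas phase. In electronic energy in the gas phase, the change from B3LYP-D3(BJ)/def2-SVP to PBE0-D3(BJ)/def2-SVP//B3LYP-D3(BJ)/def2-SVP raises the barrier, counted from the reactant at its lowest located minimum, by 2.8 kcal/mol.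

For the last two levels, functional and basis set both change. We write down a barrier in electronic energy above the reactant at its lowest located minimum at M06-2X/def2-TZVP//B3LYP-D3(BJ)/def2-SVP in the gas phase that comes to 24.5 kcal/mol. Its companion on the board is a -0.8 kcal/mol reaction energy in electronic energy between the separate, relaxed molecules of the two sides at M06-2X/def2-TZVP//B3LYP-D3(BJ)/def2-SVP in the gas phase. In electronic energy in the gas phase, the change from B3LYP-D3(BJ)/def2-SVP to M06-2X/def2-TZVP//B3LYP-D3(BJ)/def2-SVP raises the barrier, counted from the reactant at its lowest located minimum, by 4.0 kcal/mol.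

The final line holds a barrier in electronic energy above the reactant at its lowest located minimum at ωB97X-D/6-311+G(d,p)//B3LYP-D3(BJ)/def2-SVP in the gas phase that comes to 25.5 kcal/mol. Next to it we put a 2.5 kcal/mol reaction energy in electronic energy between the separate, relaxed molecules of the two sides at ωB97X-D/6-311+G(d,p)//B3LYP-D3(BJ)/def2-SVP in the gas phase. In electronic energy in the gas phase, the change from B3LYP-D3(BJ)/def2-SVP to ωB97X-D/6-311+G(d,p)//B3LYP-D3(BJ)/def2-SVP raises the barrier, counted from the reactant at its lowest located minimum, by 5.1 kcal/mol.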